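I look at the structures first: `[C@H]12[C@H](C)CC[N:5](CCCNC(c3c(O)ccc(c3)C)=O)[C@H]1CCCC2.C(=C)[CH2:3][Br:1]>>C=C[CH2:3][N@@+:5]1(CCCNC(=O)c2cc(C)ccc2O)CC[C@@H](C)[C@@H]2CCCC[C@@H]21.[Br-:1]`. The forecaster thought that two neutral molecules would become an ion pair, and that nothing around them would stabilize that charge separation. In kind, the step is a halide displacement at carbon by a tertiary amine.

I read off what I can. N5-C3 forms and C3-Br1 breaks. N5 sits in the ring system and carries a three-carbon chain. That chain leads to the amide and the phenol ring. C3 stands between the vinyl group and Br1. The product has a formal positive charge on N5, and bromide stands beside it.

Now I go through the forecast, one reason at a time. The forecaster reasoned that charge must build up on the bromine before the electrostatic cost is repaid. It concluded that the transition state would be strongly polar and fairly late. The forecaster expected the vinyl group to help at C3 and to lower the barrier. It argued that the groups around N5 would repel the incoming allyl group. That repulsion should lengthen the forming bond slightly. The forecaster expected the large substrate to attract the allyl bromide. It thought that the amide hydrogen might reach the departing bromine and stabilize its growing negative charge. The phenol hydrogen might do so less easily. It concluded that these attractions would pull the transition state below the intrinsic barrier. For the carbon-bromine bond, a late transition state should mean a strong stretch. For the forming bond the forecaster expected substantial formation moderated by the repulsion and the allylic help.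

That is the forecast. I turn to the calculation. Behind both energies and geometries stands a neural network potential, OrbMol v2. Numbers mean gas-phase electronic energy, counted from the isolated molecules, unless noted.

How high is the step? The computation returns a 33.0 kcal/mol barrier. The blind guess of 9.0 kcal/mol for the barrier turned out 24.0 kcal/mol too low. One starting conformer underlies the barrier.

How far have the two bonds come? GFN2-xTB supplied both the charges and the Wiberg bond orders. The saddle point carries N5-C3 with a bond order of 0.36 in the transition state beside C3-Br1 with a bond order of 0.41.

I go on to the distances, bond by bond. For the forming bond, the optimised structures give an N5-C3 distance of 1.53 Å at the path's product end. Against that stands an N5-C3 distance of 2.02 Å at the saddle point. The guess of 2.10 Å for N5-C3 came out 0.08 Å too long.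

Now the breaking bond. The calculation gives C3-Br1 at 1.96 Å at the reactant end of the path. Beside it I set a C3-Br1 distance of 2.62 Å in the transition state. The forecast of 2.55 Å for C3-Br1 lay 0.07 Å too short. The potential imitates ωB97M-V/def2-TZVPD.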